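`CC[C:4]#[N+:3][CH2-:2].C[C:9](C)=[CH:7]C(=O)C(F)(F)F`

Two bonds have to be made, C4-C7 and C2-C9, and no atom has to leave its partner: `CC[C:4]#[N+:3][CH2-:2].C[C:9](C)=[CH:7]C(=O)C(F)(F)F>>CC[C:4]1=[N:3][CH2:2][C:9](C)(C)[C@@H:7]1C(=O)C(F)(F)F`. The step drawn here, read from left to right, is a 1,3-dipolar cycloaddition of a nitrile ylide to an alkene. The left side holds two molecules. The ylide is a chain of three reacting atoms, C2, N3 and C4. C2 is a methylene end with the formal negative charge, N3 has the formal positive charge and a triple bond to C4, and C4 bears an ethyl group. The other molecule is a ketone with a trifluoromethyl group on one side of its carbonyl carbon and C7 on the other. C7 bears one hydrogen and a double bond to C9, and C9 bears two methyl groups. The right side holds one molecule, and it has no formal charges. Its ring has five members, four carbons and one nitrogen. The new bond C4-C7 joins the ylide carbon with the ethyl group to the alkene carbon with the ketone. The new bond C2-C9 joins the methylene end to the carbon with the two methyl groups. C7-C9 drops to a single bond. The triple bond at N3 is drawn as a double bond in the product. C7 now bears four different groups, namely its hydrogen, the carbonyl carbon, C4 and C9, and the product is drawn with one defined configuration at that atom. Only the level of the energy changes: the geometries are those of B3LYP-D3(BJ)/def2-SVP; the comparison is of electronic energies in the gas phase; a reaction energy is the difference between the separate, relaxed molecules of the two sides. This step's reaction energy reads -68.0 kcal/mol at M06-2X/def2-TZVP and -72.8 kcal/mol at ωB97M-V/def2-TZVP: the reaction energy shifts by -4.8 kcal/mol. For this class (262 counted steps), the shift has a median of -3.8 kcal/mol, eight of ten from -4.3 kcal/mol to -3.4 kcal/mol; this step, one of those counted, lies under that span. With a further step of this class in hand, take 3.8 kcal/mol off its reaction energy at M06-2X/def2-TZVP to estimate the one at ωB97M-V/def2-TZVP, allowing 0.5 kcal/mol, as far as that span reaches from the median; it is the shift's spread that the margin measures: how near either level comes to the true value is another matter. On this step: -68.0 kcal/mol less 3.8 kcal/mol gives -71.8 kcal/mol, where ωB97M-V/def2-TZVP gives -72.8 kcal/mol, a gap of 1.0 kcal/mol, outside the margin.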